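Which bonds are new in `C/[N+:5]([CH2-:2])=[CH:4]\C#N.Br[C:9]#[CH:8]>>C[N:5]1[CH2:2][CH:8]=[C:9](Br)[C@@H:4]1C#N`, and what margin do I keep on a further step of its class?

C4-C9 and C2-C8 are the two bonds to make, and no bond breaks. As drawn, from left to right, this step is a 1,3-dipolar cycloaddition of an azomethine ylide to an alkyne. On the left stands the ylide `[CH2-:2]/[N+:5](C)=[CH:4]/C#N`: N5 carries a methyl group and a formal positive charge, C2 is a methylene end with a formal negative charge, and C4, joined to N5 by a double bond, bears one hydrogen and the cyano group. Its partner is the alkyne bromoacetylene, `[CH:8]#[C:9]Br`, in which C9 bears the bromine and C8 a hydrogen. On the right stands one neutral molecule, `C[N:5]1[CH2:2][CH:8]=[C:9](Br)[C@@H:4]1C#N`, a five-membered ring of one nitrogen and four carbons. There C9-C8 is a double bond, and the carbon-nitrogen double bond of the ylide is a single bond. C4 is a stereocentre, bonded to N5, C9, the cyano group and a hydrogen.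

The comparison is of electronic energies in the gas phase; by reaction energy is meant the difference between the separate, relaxed molecules of the two sides; one set of geometries, optimised at B3LYP-D3(BJ)/def2-SVP, serves both levels. From B3LYP/def2-SVP to B3LYP-D3(BJ)/def2-SVP this step's reaction energy goes from -71.8 kcal/mol to -78.5 kcal/mol; the shift is -6.7 kcal/mol. For this class (482 counted steps), the shift has its median at -7.4 kcal/mol; -9.2 kcal/mol to -6.0 kcal/mol holds eight of ten; among those counted, this step lies inside that span. With a further step of this class in hand, the estimate of the reaction energy at B3LYP-D3(BJ)/def2-SVP is the value at B3LYP/def2-SVP less 7.4 kcal/mol, give or take 1.8 kcal/mol (how far the span above reaches from its median); the margin is on the shift between the two levels alone, not on how accurate either level is. This step by the rule: -71.8 kcal/mol less 7.4 kcal/mol comes to -79.2 kcal/mol, against -78.5 kcal/mol at B3LYP-D3(BJ)/def2-SVP; 0.7 kcal/mol apart, inside the margin.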